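`COC(=O)C[S:9]C.C[C:7](=[O:5])[O:4][OH:2]`

I must make S9-O2 and H2-O5 and break O2-H2 and O2-O4 in `COC(=O)C[S:9]C.C[C:7](=[O:5])[O:4][OH:2]>>COC(=O)C[S@:9](C)=[O:2].C[C:7]([OH:5])=[O:4]`. The step drawn here, read from left to right, is an oxidation of a sulfide or thiophene at sulfur by a peracid. The barrier is computed for the neutral sulfide and the neutral peracid in the gas phase, so it gives no rate, and this step alone does not show how a sulfide compares with its sulfoxide.

Now I read the partners. In the sulfide `COC(=O)C[S:9]C`, S9 carries a methyl group and a methylene group, and that methylene leads on to the ester group. In the peracid `C[C:7](=[O:5])[O:4][OH:2]`, O2 carries H2 and is joined to O4. O4 stands on C7, and C7 is double-bonded to O5 and carries a methyl group. On the right, S9 carries O2 and O5 carries the former H2. O4-C7 rises to a double bond. C7-O5 drops to a single bond. So O2 leaves O4 for S9, and H2 leaves O2 for O5. The ester group stays as drawn. The methyl group on C7 stays too. That is the whole bookkeeping, and I take it as settled.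

Now I need a scale for energies and bonds. The level is B3LYP-D3(BJ)/def2-SVP in the gas phase, the energies are given in electronic energy and a barrier is counted from the complex of the two partners, unless something else is named. The bond orders are of Wiberg's kind, in the IAO basis.

I look at O2 and its neighbours S9, O4 and H2. 2% into the stretch of the path in which the bonds change, the electronic energy at B3LYP-D3(BJ)/def2-SVP in the gas phase stands at 7.8 kcal/mol above the complex of the two partners; S9-O2 is 2.52 Å long (bond order 0.09), H2-O5 is 1.78 Å long (0.09), O2-H2 is 0.99 Å long (0.75), O2-O4 is 1.49 Å long (0.89).

Where does the transition state lie? 42% of the stretch of the path in which the bonds change lies before the transition state. How high does it stand? The calculation gives a 14.4 kcal/mol barrier above the complex of the two partners, in electronic energy at B3LYP-D3(BJ)/def2-SVP in the gas phase. Beside it stands a 22.1 kcal/mol barrier above the complex of the two partners, in electronic energy at ωB97M-V/def2-TZVP//B3LYP-D3(BJ)/def2-SVP in the gas phase.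

How far have the four bonds come there? At the transition state the four forming and breaking bonds stand, on average, at 28% of their change in bond order; under 40% counts as early and over 60% as late, so it is early; the per cent of the stretch measures something else, the place on the way. Which has come further at that saddle point, S9-O2 or H2-O5? S9-O2 is further along than H2-O5 at the transition state. And O2-O4 against O2-H2? O2-O4 is further along than O2-H2 at the transition state.

I turn to the whole path. Do the bonds change together or one after the other? Along the path O2-O4 changes before O2-H2. I take S9-O2 against O2-H2 as well: along the path O2-H2 lags behind S9-O2. And H2, passing from O2 to O5? Along the path H2-O5 and O2-H2 change together. As for its overall form, the path has a single stage.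

One more look at the same atoms: O2, S9, O4 and H2. 51% into the stretch of the path in which the bonds change, the electronic energy at B3LYP-D3(BJ)/def2-SVP in the gas phase stands at 13.9 kcal/mol above the complex of the two partners; S9-O2 is 2.04 Å long (bond order 0.56), H2-O5 is 1.64 Å long (0.16), O2-H2 is 1.02 Å long (0.70), O2-O4 is 1.94 Å long (0.39). In the calculation, the path goes on beyond the point at 51% of that stretch: the energy there is still 53.1 kcal/mol above the minimum at the product end of the path. Next comes a reaction energy of -39.2 kcal/mol between the minima at the two ends of the path, in electronic energy at B3LYP-D3(BJ)/def2-SVP in the gas phase. Oxidised sulfur needs a larger basis than def2-SVP. With the geometries unchanged, a better level, ωB97M-V/def2-TZVP, gives this step a reaction energy of -49.9 kcal/mol.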